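`F[C:1]([CH:6]=[CH2:7])=[CH2:4].c1coc(C[CH:9]=[O:8])c1`

Let us begin with what stays the same. Both reactions use the same aldehyde, `c1coc(C[CH:9]=[O:8])c1`, with its furan ring, and both use the same four-carbon diene frame, C4, C1, C6 and C7. We draw the fluoro case on the board: `F[C:1]([CH:6]=[CH2:7])=[CH2:4].c1coc(C[CH:9]=[O:8])c1>>F[C:1]1=[CH:6][CH2:7][C@H:9](Cc2ccco2)[O:8][CH2:4]1`. Two bonds form, C7-C9 and C4-O8, and the product ring holds six atoms: C1, C6, C7, C9, O8 and C4. Along the way C9-O8 drops to a single bond, as do C7-C6 and C1-C4, and C6-C1 rises to a double bond.

One thing differs: the halogen on C1, fluorine in `[CH2:7]=[CH:6][C:1](=[CH2:4])F` and bromine in `[CH2:7]=[CH:6][C:1](=[CH2:4])Br`. C1 takes part in neither new bond. It is bonded to C4, an atom that gains a bond, and it is bonded to C6, through which we reach C7. The group sits next to one reacting atom. That puts two questions on the board. What does the swap of halogen do to the barrier? And what changes at the transition state, at the neighbouring C4 and at the other reacting atoms?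

Before any energy we fix the setting, unless another is named: electronic energy, ωB97M-V/def2-TZVP//B3LYP-D3(BJ)/def2-SVP, the gas phase, with a barrier measured from the separated molecules. In the calculation, going from the bromo member to the fluoro member raises the barrier in electronic energy above the separated molecules at ωB97M-V/def2-TZVP//B3LYP-D3(BJ)/def2-SVP in the gas phase by 3.1 kcal/mol, from 23.6 kcal/mol to 26.7 kcal/mol.

Now we look at each transition state in turn. In each member the reacting atoms form a ring of six atoms, endo. The bond orders are of Wiberg's kind, in the IAO basis and the charges are IAO charges, at B3LYP-D3(BJ)/def2-SVP. For the place along the path, the transition state is central in both members.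

The halogen stands beside C4. The next bond to ask about is C4-O8, and then C7-C9. How far has each of them come by the transition state, and what charges sit on C7, C9 and O8? The two members are about the same in the share of its change in bond order that C7-C9 has made, the share of its change in bond order that C4-O8 has made, the charge on C7, the charge on C9 and the charge on O8, all at the transition state.

That leaves the atom beside the halogen. What charge does C4 carry in each member? Here the calculation finds that the charge on C4 at the transition state of the bromo member, -0.14 e, is more positive than that at the transition state of the fluoro member, -0.18 e.

Where does each reaction end? Both end in the closed ring, and the computed energies of the two ends stand side by side: the reaction energy in electronic energy between the separate, relaxed molecules of the two sides at ωB97M-V/def2-TZVP//B3LYP-D3(BJ)/def2-SVP in the gas phase for the fluoro member, -28.2 kcal/mol, is higher than that for the bromo member, -30.7 kcal/mol. A second pair of computed barriers stands beside the first: the barrier in electronic energy above the separated molecules at B3LYP-D3(BJ)/def2-SVP in the gas phase for the bromo member, 18.5 kcal/mol, is lower than that for the fluoro member, 21.5 kcal/mol.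

Does the barrier go along with the charge on C4 at the transition state here?

In this pair the lower barrier in electronic energy above the separated molecules at ωB97M-V/def2-TZVP//B3LYP-D3(BJ)/def2-SVP in the gas phase goes with the less negative charge on C4 at the transition state.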